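The vinyl member: `C=C/[CH:3]=[N+:2](\C)[CH2-:4].C[Se][CH:8]=[CH2:6]>>C=C[C@@H:3]1[N:2](C)[CH2:4][CH2:6][C@@H:8]1[Se]C`

The acetyl member: `CC(=O)/[CH:3]=[N+:2](\C)[CH2-:4].C[Se][CH:8]=[CH2:6]>>C[Se][C@H:8]1[C@@H:3](C(C)=O)[N:2](C)[CH2:4][CH2:6]1`

Taken from left to right as drawn, the one reaction is a 1,3-dipolar cycloaddition of an azomethine ylide to an alkene and so is the other.

Same in both the vinyl member and the acetyl member: the alkene partner, with a methylseleno group on C8 and a bare methylene end at C6, and the core of the ylide, where C3 is double-bonded to N2, N2 carries a methyl group and a formal plus charge, and C4 is a methylene end with a formal minus charge. Each left-hand side holds these as two separate molecules. Each right-hand side is one molecule, built on a five-membered ring of N2, C3, C8, C6 and C4. Two bonds form, C3-C8 and C4-C6, and they close that ring. C8-C6 drops to a single bond. C3-N2 is drawn double on the left and single on the right. Both formal charges are gone on the right, and N2 is a neutral amine nitrogen there. The changed group stands on C3: a vinyl group in the vinyl member, an acetyl group in the acetyl member. C3 is one of the atoms whose bonds change, so the group sits directly on such an atom, on each side: on the left on the carbon double-bonded to N2, on the right on the ring carbon between N2 and C8.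

Which member has the lower, that is the more negative, reaction energy is said only for differences above 1.0 kcal/mol; neither kind of energy has structures of its own: structures and harmonic frequencies are those of B3LYP-D3(BJ)/def2-SVP; neither the level nor the medium changes: each number is a reaction energy at B3LYP-D3(BJ)/def2-SVP in the gas phase; right-hand side less left-hand side, taken between the separate, relaxed molecules of the two sides: that is either member's reaction energy; the conditions behind a free energy are an ideal gas at 1 atm for each molecule, and 298.15 K; a product that is one molecule has less free motion than the two reactants had, and only the free energy counts that loss of entropy.

The vinyl member has a reaction energy of -58.9 kcal/mol in electronic energy, the acetyl member one of -53.9 kcal/mol; the difference comes to 5.0 kcal/mol, and the lower value belongs to the vinyl member.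

The vinyl member's reaction energy in free energy amounts to -41.0 kcal/mol, the acetyl member's to -35.3 kcal/mol, so that the vinyl member lies 5.7 kcal/mol lower.

The difference, the acetyl member's reaction energy less the vinyl member's, is itself a reaction energy: that of a formal exchange, the acetyl member's reaction run forwards and the vinyl member's run backwards.

The step from electronic energy to free energy changes the reaction energy of the vinyl member by +17.9 kcal/mol and that of the acetyl member by +18.6 kcal/mol; with its sign, the difference is +5.0 kcal/mol before and +5.7 kcal/mol after the change, 0.7 kcal/mol apart.

In this class, where 381 pairs of 354 reactions are counted, 0.5 kcal/mol is the median size of a difference's change, 18.6 kcal/mol that of a reaction energy's shift; in eight pairs out of ten the change is 1.0 kcal/mol or less; a lower member can be named in electronic energy in 298 pairs: in free energy the same member is lower in 278, the other in none, and the call is too close in 20; that count includes this pair.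

For a pair of the class that was not counted, carry the difference in electronic energy over unchanged; eight times out of ten the difference in free energy lies within 1.0 kcal/mol of that; of the 298 ranked pairs the ranking survives in 278; the 0.5 kcal/mol of a difference compares with 18.6 kcal/mol for a reaction energy on its own: at least double; the 1.0 kcal/mol reflects how the differences scatter, not how accurate the harmonic treatment is.

Held against that rule, this pair's difference changes by 0.7 kcal/mol, within the rule's 1.0 kcal/mol; and the vinyl member keeps the lower reaction energy from electronic energy to free energy.

How often such an estimate holds was counted on some computed cases of the class; for further cases it may hold less often.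

On the same geometries the more reliable ωB97M-V/def2-TZVP gives electronic reaction energies of -67.3 kcal/mol for the vinyl member and -60.3 kcal/mol for the acetyl member.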